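I start with what the drawing puts on and beside the reacting atoms: `O=[c:5]1[o:8][c:1](-c2ccc(-c3ccccn3)s2)[n:6][s:9]1>>O=[C:5]=[O:8].c1ccc(-c2ccc([C:1]#[N+:6][S-:9])s2)nc1`. As drawn, from left to right, this step is a loss of carbon dioxide from a 1,3,4-oxathiazol-2-one to a nitrile sulfide.

The molecule on the left is built on a five-membered ring holding two carbons, one oxygen, one nitrogen and one sulfur. None of these ring atoms carries a hydrogen. C5 has O8 and S9 as its ring neighbours and carries a doubly bonded oxygen outside the ring. C1 stands between O8 and N6 and carries the one substituent of the ring, a thiophene joined through the carbon next to its sulfur. The carbon on the other side of that sulfur bears a pyridine ring, joined through the carbon next to the pyridine nitrogen. N6 sits between C1 and S9 and has no substituent of its own.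

The right-hand side holds two molecules. One is carbon dioxide, with C5 at its centre between O8 and the oxygen that stood outside the ring. The other is the nitrile sulfide, an open chain of C1, N6 and S9 on the thiophene. It is drawn with a triple bond at C1-N6, a formal plus charge on N6 and a formal minus charge on S9.

Two bonds break: C1-O8 and S9-C5. The product side has no bond between atoms that were unbonded in the reactant. C5-O8 rises to a double bond in carbon dioxide.

The geometries come from B3LYP-D3(BJ)/def2-SVP and stay the same at both levels; reaction energies are differences between the separate, relaxed molecules of the two sides; the comparison is of electronic energies in the gas phase. This step's reaction energy reads 12.4 kcal/mol at B3LYP-D3(BJ)/def2-SVP and 10.0 kcal/mol at B3LYP-D3(BJ)/def2-TZVP: the reaction energy shifts by -2.4 kcal/mol. For this class (261 counted steps), the median shift is -2.9 kcal/mol and eight of ten fall between -3.2 kcal/mol and -2.2 kcal/mol; this step is among those counted and lies inside that span. With a further step of this class in hand, the reaction energy at B3LYP-D3(BJ)/def2-TZVP is estimated as the one at B3LYP-D3(BJ)/def2-SVP less 2.9 kcal/mol; 0.7 kcal/mol is the margin, that span's farthest reach from its median; what the margin covers is the shift's spread among the counted steps, not the error of either level. On this step: 12.4 kcal/mol less 2.9 kcal/mol gives 9.5 kcal/mol, where B3LYP-D3(BJ)/def2-TZVP gives 10.0 kcal/mol; the two values lie 0.5 kcal/mol apart, inside the margin. This step's reaction energy is better taken from ωB97M-V/def2-TZVP, which on the same geometries gives +21.2 kcal/mol.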